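Which bonds have to be made and broken in this step, `N#C/[CH:9]=[CH:1]/[CH:4]=[CH2:2].c1ccc([C:7](c2ccccc2)=[S:8])cc1>>N#C[C@@H:9]1[CH:1]=[CH:4][CH2:2][S:8][C:7]1(c1ccccc1)c1ccccc1`? As drawn, from left to right, this step is a hetero-Diels-Alder reaction of a diene with a thiocarbonyl compound. You have two new bonds to make: C9-C7 and C2-S8. And what has to be broken? No atom leaves its partner here; every atom keeps the neighbours it has on the left, and what is lost is double-bond character, as you will see once you know the molecules.

Take the left-hand molecule. It is an open chain of four carbons, C9, C1, C4 and C2, with double bonds at C9-C1 and C4-C2 and a single bond at C1-C4. What sits at the ends of that chain? C9 carries a cyano group and one hydrogen, and C2 is a methylene end with two hydrogens. The right-hand molecule is the thiocarbonyl compound: C7 carries two phenyl rings and a double bond to S8, and S8 has no other neighbour.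

What stands on the product side? There is one molecule, built around a six-membered ring of five carbons and one sulfur. Walk round it once: C9, C1, C4, C2, S8, C7, and back to C9. C7-S8 drops to a single bond, C9-C1 drops to a single bond, C4-C2 drops to a single bond, and C1-C4 rises to a double bond. What do the reacting atoms hold now? C7 holds both phenyl rings, S8 and C9, and S8 has two carbon neighbours. C9 holds the cyano group and one hydrogen, and it is drawn with a defined configuration.

By reaction energy is meant the difference between the separate, relaxed molecules of the two sides; the energies are electronic, in the gas phase; the two levels differ in how the energy is computed, not in the structures: the geometries are those of B3LYP-D3(BJ)/def2-SVP. From B3LYP/def2-SVP to B3LYP-D3(BJ)/def2-SVP this step's reaction energy goes from -10.0 kcal/mol to -25.6 kcal/mol; that is a shift of -15.6 kcal/mol. For this class (160 counted steps), the median shift is -11.5 kcal/mol, with eight of ten between -14.2 kcal/mol and -7.9 kcal/mol; among those counted, this step lies under that span. For a further step of this class, the class's rule gives that step's reaction energy at B3LYP-D3(BJ)/def2-SVP as the one at B3LYP/def2-SVP less 11.5 kcal/mol, allowing 3.6 kcal/mol, that span's farthest reach from its median; that margin is on the change of level alone. On this step: -10.0 kcal/mol less 11.5 kcal/mol gives -21.5 kcal/mol; the calculation at B3LYP-D3(BJ)/def2-SVP has -25.6 kcal/mol; the two values lie 4.1 kcal/mol apart, outside the margin; without the median shift the two values lie 15.6 kcal/mol apart.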